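`C[NH:8][C:6](O)(O)[CH:4]=[CH2:2]`

Three kinds of group meet on one carbon of the reactant: C6 carries two hydroxyl groups, the methylamino nitrogen N8, and a vinyl group whose inner carbon is C4 and whose terminal methylene carbon is C2. The step as drawn is `C[NH:8][C:6](O)(O)[CH:4]=[CH2:2]>>C[NH:8][CH2:2][CH:4]=[C:6](O)O`. The steps of its class are taken from two public data sets and computed anew: those in which the same pattern of bonds between the same elements forms, breaks and changes in order.

The reactant is a neutral open-chain molecule with no ring as drawn, and its three-carbon chain runs C6, C4, C2. C6 bears no hydrogen: its four neighbours are the two oxygens, N8 and C4. C4 bears one hydrogen and is doubly bonded to C2, which bears two hydrogens. N8 bears a methyl group and one hydrogen, and its one link to the chain runs to C6. The nitrogen is the group that migrates in this step, from one end of the chain to the other, with C4 standing between the two ends. Its new partner is C2, the terminal carbon of the double bond. One bond forms and one breaks. C2-N8 is the new bond, and N8-C6 breaks. C2-C4 drops to a single bond, and C6-C4 rises to a double bond. The product is again neutral and open-chain: N8 now sits on the methylene carbon C2, and C6 is an alkene carbon bearing the two hydroxyl groups. The methyl group stays on N8, and no hydrogen changes its place in the drawn equation. At the saddle point the reacting atoms N8, C6, C4 and C2 form a ring of four atoms.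

Electronic energies in the gas phase, barriers from the minimum at the reactant end of the path; both levels on geometries from B3LYP-D3(BJ)/def2-SVP. 67.0 kcal/mol at B3LYP/def2-SVP, 66.5 kcal/mol at B3LYP-D3(BJ)/def2-SVP: this step's barrier moves by -0.5 kcal/mol between the two. In its class, 181 steps computed alike, the same change comes to -0.4 kcal/mol in the median and to between -1.1 kcal/mol and +0.1 kcal/mol in eight of ten: this step lies inside that span. Between B3LYP/def2-SVP and B3LYP-D3(BJ)/def2-SVP the class's median move is small, -0.4 kcal/mol: on a next step of this class computed alike it is the allowance that counts: 0.7 kcal/mol around the barrier at B3LYP/def2-SVP with the median added, as in eight of ten or more of these steps. This step's own sum, 66.6 kcal/mol, misses its barrier at B3LYP-D3(BJ)/def2-SVP by 0.1 kcal/mol: within the allowance; with nothing added the two barriers lie 0.5 kcal/mol apart; this step is itself among the 181 steps counted.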